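This case opens with the frontier orbital energies of the two reactants: partner A is `CC(C)/[CH:2]=[S+:4]/[O-:9]`, which bears C2, S4 and O9, and partner B is `[CH:8]#[C:1]c1ccccc1F`, which bears C1 and C8. As a convention for the discussion, what follows is free energy (low modes after Grimme, 1 M) at ωB97M-V/def2-TZVP on geometries from B3LYP-D3(BJ)/def2-SVP in the gas phase wherever nothing else is named, with each barrier counted from the separated molecules. In the calculation, partner A has the HOMO of partner A at -6.6 eV at B3LYP-D3(BJ)/def2-SVP and the LUMO of partner A at -1.9 eV at B3LYP-D3(BJ)/def2-SVP. Partner B has the HOMO of partner B at -6.7 eV at B3LYP-D3(BJ)/def2-SVP and the LUMO of partner B at -1.3 eV at B3LYP-D3(BJ)/def2-SVP. Which pairing of filled and empty orbitals lies closer? The gap from the HOMO of partner A to the LUMO of partner B at B3LYP-D3(BJ)/def2-SVP, 5.4 eV, is larger than the gap from the HOMO of partner B to the LUMO of partner A at B3LYP-D3(BJ)/def2-SVP, 4.7 eV.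

The step as drawn is `CC(C)/[CH:2]=[S+:4]/[O-:9].Fc1ccccc1[C:1]#[CH:8]>>CC(C)[C@H:2]1[S:4][O:9][C:1](c2ccccc2F)=[CH:8]1`. As drawn, from left to right, this step is a 1,3-dipolar cycloaddition of a sulfine (a thiocarbonyl oxide) to an alkyne. In partner A, C2 carries the isopropyl group and one hydrogen and is double-bonded to S4, which in turn bears O9; S4 has a formal positive charge and O9 a formal negative one. In partner B, C1 carries the fluorophenyl group, and C8 is the terminal alkyne carbon with its hydrogen. Two bonds form, C2-C8 and O9-C1. C2-S4 drops to a single bond, and C1-C8 drops from a triple to a double bond. The product ring has five atoms: C2, S4, O9, C1 and C8.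

Do the two new bonds develop at one pace, and where between reactants and product does the saddle point lie? For this question, the bond orders are of Wiberg's kind, in the IAO basis and the charges are IAO charges, at B3LYP-D3(BJ)/def2-SVP. The optimised saddle point, with a single imaginary frequency of 401i cm-1, has 2.05 Å for C2-C8 and 2.56 Å for O9-C1 at the transition state. The finished ring has a C2-C8 distance of 1.51 Å at the product end of the path and an O9-C1 distance of 1.36 Å. In terms of bonding, the bond order of C2-C8 at the transition state, 0.43, is larger than that of O9-C1, 0.17. C2-C8 has made 42% of its change in bond order at the transition state, and O9-C1 has made 16% of its change in bond order. On average the two forming bonds stand at 29% of their change in bond order, and the transition state is early. Along the path C2-C8 changes before O9-C1, and along the path the bonds change in one stage.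

What does it cost to bend each reactant into this shape? The electronic distortion energy of partner B at B3LYP-D3(BJ)/def2-SVP in the gas phase, 8.0 kcal/mol, is smaller than that of partner A, 12.1 kcal/mol. Set against these costs stands an electronic interaction energy of -10.8 kcal/mol between the two distorted partners at the transition state at B3LYP-D3(BJ)/def2-SVP in the gas phase.

How high is the step, and where does it end? The climb comes out as a barrier of 33.2 kcal/mol in free energy (low modes after Grimme, 1 M) above the separated molecules at ωB97M-V/def2-TZVP//B3LYP-D3(BJ)/def2-SVP in the gas phase. The step closes with a reaction energy of -37.4 kcal/mol in free energy (low modes after Grimme, 1 M) between the separate, relaxed molecules of the two sides at ωB97M-V/def2-TZVP//B3LYP-D3(BJ)/def2-SVP in the gas phase.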